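`CC(=O)[N-:4]/[N+:7](C)=[N:8]/C.CO/[CH:1]=[CH:6]/C>>CO[C@@H:1]1[N:4](C(C)=O)[N:7](C)[N:8](C)[C@H:6]1C`

`CC(=O)[N-:4]/[N+:7](C)=[N:8]/C.C/[CH:6]=[CH:1]/C>>CC(=O)[N:4]1[N:7](C)[N:8](C)[C@@H:6](C)[C@@H:1]1C`

The two reactions shown share their class: either one, taken from left to right as drawn, is a 1,3-dipolar cycloaddition of an azimine to an alkene.

The methoxy member and the methyl member share one azimine on the left-hand side: N4 bears an acetyl group and the formal negative charge, N7 bears a methyl group and the formal positive charge, and N8, double-bonded to N7, bears a methyl group. Beside it stands an alkene, with C1 double-bonded to C6. In the methoxy member, this alkene has a methoxy group on C1 and a methyl group on C6; in the methyl member, it has a methyl group on each of these two carbons. The right-hand side of each reaction is one uncharged molecule, a ring of five atoms: C1, N4, N7, N8 and C6. Two bonds form, N4-C1 and N8-C6. N8-N7 drops to a single bond, and C6-C1 drops to a single bond. The one group that is changed is the group on C1: methoxy in the methoxy member, methyl in the methyl member. On both sides of each reaction, it sits directly on C1, an atom whose bonds change, and on the right-hand side C1 is the ring carbon bonded to N4 and C6.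

Neither the level nor the medium changes: each number is a reaction energy at B3LYP-D3(BJ)/def2-SVP in the gas phase; two reaction energies within 1.0 kcal/mol of each other are too close to call; otherwise the more negative one is named as the lower; structures are not part of the comparison: reactants and products are those of B3LYP-D3(BJ)/def2-SVP, and so are the harmonic frequencies; a reaction energy is, for both members, the difference between the separate, relaxed molecules of the two sides, left-hand side subtracted from right-hand side; each free energy is that of ideal gases at 1 atm and 298.15 K; a product that is one molecule has less free motion than the two reactants had, and only the free energy counts that loss of entropy. The methoxy member's reaction energy in electronic energy amounts to -50.6 kcal/mol, the methyl member's to -45.5 kcal/mol; the difference comes to 5.1 kcal/mol, and the lower value belongs to the methoxy member. The methoxy member has a reaction energy of -31.6 kcal/mol in free energy, the methyl member one of -26.3 kcal/mol; the methoxy member's reaction energy is the lower of the two, by 5.3 kcal/mol. On paper, the methyl member's reaction forwards and the methoxy member's backwards add up to an exchange, whose energy is the methyl member's reaction energy less the methoxy member's. Between electronic energy and free energy the shifts in reaction energy are +19.0 kcal/mol for the methoxy member, +19.2 kcal/mol for the methyl member; the difference was +5.1 kcal/mol and becomes +5.3 kcal/mol: a change of 0.2 kcal/mol. In this class, where 289 pairs of 214 reactions are counted, the median sizes are 19.2 kcal/mol for the shift of a reaction energy and 0.6 kcal/mol for the change of a difference; in eight pairs out of ten the change stays at 1.0 kcal/mol or less; of 224 pairs with a lower member in electronic energy, that member is still the lower in free energy in 208, the other one in none, and the call is too close in 16; this pair is part of that count. Given a further pair from this class, the difference in free energy can be put equal to the one in electronic energy, a rule that is off by 1.0 kcal/mol or less eight times out of ten; the lower member stays the lower in 208 of 224 pairs that can be ranked; for a single reaction energy the median shift is 19.2 kcal/mol, two times the difference's 0.6 kcal/mol or more; the accuracy of the harmonic treatment is not what these counts test. For this pair the rule is off by 0.2 kcal/mol, a miss within the 1.0 kcal/mol that covers eight pairs in ten; and the methoxy member keeps the lower reaction energy from electronic energy to free energy.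

How often such an estimate holds was counted on some computed cases of the class; for further cases it may hold less often.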